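Look at what is drawn on the board, and ask which group sits where. The azide `C[Si](C)(C)C[N:7]=[N+:3]=[N-:2]` carries a trimethylsilylmethyl group on N7, and N2 at the other end is bare. The alkyne `C[C:8]#[C:5]Br` also has two different ends: a methyl group on C8 and a bromine atom on C5.

You can see the fork already. Each end of the azide must bond to one end of the alkyne, and a five-membered ring of three nitrogens and two carbons closes. How many ways are there to pair the ends? Two. In one, `C[Si](C)(C)C[N:7]=[N+:3]=[N-:2].C[C:8]#[C:5]Br>>C[Si](C)(C)C[n:7]1[n:3][n:2][c:8](C)[c:5]1Br`, N7-C5 and N2-C8 form, and you get `Cc1nnn(C[Si](C)(C)C)c1Br`, with bromine on the carbon beside the substituted nitrogen. In the other, `C[Si](C)(C)C[N:7]=[N+:3]=[N-:2].C[C:8]#[C:5]Br>>C[Si](C)(C)C[n:7]1[n:3][n:2][c:5](Br)[c:8]1C`, N7-C8 and N2-C5 form, and you get `Cc1c(Br)nnn1C[Si](C)(C)C`, with methyl on the carbon beside the substituted nitrogen. Each path makes two new bonds; what differs is which carbon goes to which nitrogen.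

What might you say before any calculation? Here is what a blind forecaster would say. The forecaster judged that neither partner would be strongly polarized. The forecaster mistook N2 for the nucleophilic end of the azide and N7 for the electrophilic end, when in an azide the substituted nitrogen is the nucleophilic end and the terminal nitrogen the electrophilic one. The forecaster argued that the lone pairs of bromine should raise the occupied density at C5 (probably a mistake, since such donation mainly enriches the far carbon, C8) and that C5 would therefore suit the supposedly electrophilic N7. The forecaster reasoned that the acceptor orbital of the alkyne should be concentrated on C8 and that C8 would therefore suit the supposedly nucleophilic N2. The forecaster judged that bromine beside the group on N7 would be a small penalty and that it should leave the electronic preference standing. The forecaster expected that the path with the bromo-bearing carbon at the substituted nitrogen would have the lower barrier. The forecaster guessed a figure for the gap as well.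

What follows is electronic energy at ωB97M-V/def2-TZVP on geometries from B3LYP-D3(BJ)/def2-SVP in the gas phase wherever nothing else is named, with each barrier counted from the separated molecules. The blind forecast that the bromo-bearing carbon at substituted nitrogen path would have the lower barrier holds: the barrier in electronic energy above the separated molecules at ωB97M-V/def2-TZVP//B3LYP-D3(BJ)/def2-SVP in the gas phase on the bromo-bearing carbon at substituted nitrogen path, 19.6 kcal/mol, is lower than that on the bromo-bearing carbon at terminal nitrogen path, 20.7 kcal/mol. On the size of the separation, the blind forecast of 1.5 kcal/mol for the gap by which the bromo-bearing carbon at substituted nitrogen path would lie below the other, both barriers taken in electronic energy above the separated molecules at ωB97M-V/def2-TZVP//B3LYP-D3(BJ)/def2-SVP in the gas phase, came out 0.4 kcal/mol too large, which counts as a hit. Set side by side, the barrier in electronic energy above the separated molecules at ωB97M-V/def2-TZVP//B3LYP-D3(BJ)/def2-SVP in the gas phase of the bromo-bearing carbon at terminal nitrogen path lies 1.1 kcal/mol above that of the bromo-bearing carbon at substituted nitrogen path. The bromo-bearing carbon at substituted nitrogen path is favoured over the bromo-bearing carbon at terminal nitrogen path, of the paths computed.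

What do the two saddle points look like? In each, the reacting atoms form a ring of five atoms. The bond orders are of Wiberg's kind, in the IAO basis and the charges are IAO charges, at B3LYP-D3(BJ)/def2-SVP. How far along the path do these structures stand? The transition state is early in both paths. Take the path that joins C5 to N7. The optimised structure has N7-C5 at 2.19 Å and N2-C8 at 2.25 Å at the transition state of the bromo-bearing carbon at substituted nitrogen path, and N7-C5 and N2-C8 are about equally far along at the transition state of the bromo-bearing carbon at substituted nitrogen path. Now take the path that joins C8 to N7. Here the calculation finds N7-C8 at 2.23 Å and N2-C5 at 2.20 Å at the transition state of the bromo-bearing carbon at terminal nitrogen path, and N2-C5 and N7-C8 are about equally far along at the transition state of the bromo-bearing carbon at terminal nitrogen path.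

Where does the charge sit in these two structures? Begin with the substituted nitrogen: the charge on N7 at the transition state of the bromo-bearing carbon at terminal nitrogen path, -0.20 e, is more negative than that at the transition state of the bromo-bearing carbon at substituted nitrogen path, -0.17 e. Turn to the path that joins C5 to N7, and you find a charge of -0.19 e on C5 at the transition state of the bromo-bearing carbon at substituted nitrogen path and a charge of -0.05 e on C8. On the other path, the same two carbons show a charge of -0.22 e on C5 at the transition state of the bromo-bearing carbon at terminal nitrogen path and a charge of -0.02 e on C8.

What about the two products, once the ring has closed? The reaction energy in electronic energy between the separate, relaxed molecules of the two sides at ωB97M-V/def2-TZVP//B3LYP-D3(BJ)/def2-SVP in the gas phase on the bromo-bearing carbon at substituted nitrogen path, -79.6 kcal/mol, and that on the bromo-bearing carbon at terminal nitrogen path, -80.6 kcal/mol, are about the same.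

And at the level that supplied the geometries? There, the barrier in electronic energy above the separated molecules at B3LYP-D3(BJ)/def2-SVP in the gas phase on the bromo-bearing carbon at terminal nitrogen path, 15.2 kcal/mol, is higher than that on the bromo-bearing carbon at substituted nitrogen path, 13.5 kcal/mol.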